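The forecaster could see the structures and the bonds that change. It could see no number of the calculation. I start from the same drawing: `C1CC([CH2:8][CH2:9][O:4][CH:6]=[O:1])C1>>[OH:1][CH:6]=[O:4].C1CC([CH:8]=[CH2:9])C1`. The step drawn here, read from left to right, is an ester pyrolysis (syn elimination of an acid from a carboxylic or carbonic ester). I read the labels one at a time. C8 carries the cyclobutane ring and H8. C9 is a methylene end, joined to C8 and bound to O4. O4 joins C6, and C6 carries O1 by a double bond. The H8-O1 bond forms. H8-C8 breaks. C9-O4 breaks. The reacting atoms form a ring of six atoms. The two products are `O=CO` and `C=CC1CCC1`.

Now the reasoning made from those structures alone. The forecaster reasoned that a primary C9 would leave the transition state weakly polarised. It thought the cyclobutyl group would offer a little stabilisation to any partial positive charge. The forecaster assumed that the small formyl group would impose no penalty. It reasoned that the carbonyl oxygen would be a good proton acceptor. A barrier estimate would rest on these points. The forecaster pictured H8 as almost evenly shared between C8 and O1. It expected H8-O1 to be the shorter of those two bonds at the saddle point. The forecaster reasoned that a long C9-O4 bond and an evenly shared hydrogen would make the transition state central.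

Now I turn to the calculation. It finds a single imaginary frequency of 1343i cm-1, and the path has a single stage. What moves in that vibration? H8-O1 makes up 50% of the stretching of the three forming and breaking bonds in the imaginary mode, and H8-C8 makes up 48% of the stretching of the three forming and breaking bonds in the imaginary mode. C9-O4 makes up 1% of the stretching of the three forming and breaking bonds in the imaginary mode.

I take the hydrogen's old bond next. The optimised structures have H8-C8 at 1.10 Å at the reactant end of the path and H8-C8 at 1.31 Å at the transition state. The forecast of 1.35 Å for H8-C8 is 0.04 Å longer than the calculated value and counts as a hit.

Then the oxygen side of H8. The computed path ends with H8-O1 at 0.98 Å at the product end of the path, and its saddle point has H8-O1 at 1.32 Å at the transition state. The forecast of 1.25 Å for H8-O1 is 0.07 Å shorter than the calculated value and counts as a hit.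

Now the alkyl side of the ester. Here I find C9-O4 at 1.44 Å at the reactant end of the path and C9-O4 at 2.01 Å at the transition state. The ring at the saddle point shows an angle H8-C8-C9-O4 of 11° at the transition state.

Lengths are done, so I go to the electrons. By bond order is meant the Wiberg bond order in the IAO basis, by charge the IAO charge, at B3LYP-D3(BJ)/def2-SVP. Around H8 stand a bond order of 0.35 for H8-O1 at the transition state and a bond order of 0.46 for H8-C8. Across the ring stands a bond order of 0.36 for C9-O4. The bond order of H8-C8 at the transition state, 0.46, is larger than that of C9-O4, 0.36. Elsewhere in the ring I read a bond order of 1.36 for C8-C9 at the transition state, a bond order of 1.49 for O4-C6 and a bond order of 1.45 for C6-O1.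

I check the charges on two atoms. H8 has a charge of 0.14 e on H8 at the reactant end of the path, then a charge of 0.28 e on H8 at the transition state. O4 has a charge of -0.34 e on O4 at the reactant end of the path, then a charge of -0.45 e on O4 at the transition state.

How far have the bonds come? H8-O1 has covered 45% of the way to its product bond order, and H8-C8 has covered 52% of the way to its product bond order. C9-O4 has covered 60% of the way to its product bond order. The three forming and breaking bonds have made 52% of their change in bond order on average. The blind forecast that the transition state would be central holds: the transition state is central.

Energies come last. Barriers are counted from the reactant at its lowest located minimum; unless something else is named they are given in electronic energy, in the gas phase, at ωB97M-V/def2-TZVP//B3LYP-D3(BJ)/def2-SVP. The whole step carries a reaction energy of 17.3 kcal/mol in electronic energy between the separate, relaxed molecules of the two sides at ωB97M-V/def2-TZVP//B3LYP-D3(BJ)/def2-SVP in the gas phase. How far does the medium move the climb? Going from the gas phase to the SMD (solvation model based on density) continuum model of acetonitrile at B3LYP-D3(BJ)/def2-SVP, in electronic energy, moves the barrier, counted from the reactant at its lowest located minimum, by 0.0 kcal/mol, which counts as about the same. Going from the gas phase to the SMD (solvation model based on density) continuum model of toluene at B3LYP-D3(BJ)/def2-SVP, in electronic energy, moves the barrier, counted from the reactant at its lowest located minimum, by 0.2 kcal/mol, which counts as about the same.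

Now the climb itself. With the saddle point and the minima on both sides kept as optimised at B3LYP-D3(BJ)/def2-SVP, the barrier in electronic energy above the reactant at its lowest located minimum in the gas phase comes to 49.3 kcal/mol at B3LYP-D3(BJ)/def2-SVP, 48.1 kcal/mol at B3LYP-D3(BJ)/def2-TZVP, 50.0 kcal/mol at PBE0-D3(BJ)/def2-TZVP, 52.7 kcal/mol at ωB97X-D/6-311+G(d,p) and 53.0 kcal/mol at ωB97M-V/def2-TZVP. The blind forecast of 44.0 kcal/mol for the barrier in electronic energy above the reactant at its lowest located minimum at ωB97M-V/def2-TZVP//B3LYP-D3(BJ)/def2-SVP in the gas phase lies 9.0 kcal/mol under the calculated value.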